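`C[c:8]1[c:7](O)[nH][n:1](C)[c:6]1=[O:2]`

Two bonds decide this step: N1-C7 forms and N1-C6 breaks. The starting material is `Cc1c(O)[nH]n(C)c1=O`, with labels `C[c:8]1[c:7](O)[nH][n:1](C)[c:6]1=[O:2]`, a five-membered ring that holds two neighbouring nitrogens. N1 is the nitrogen that carries a methyl group, and it is bonded to the carbonyl carbon C6, whose oxygen is O2. C8 bears the other methyl group and is joined to both C6 and C7. C7 carries the hydroxyl group and is bonded to the ring nitrogen that has a hydrogen.

In the product `CC(=C=O)[C@@]1(O)NN1C`, with labels `C[C:8]([C@@:7]1(O)N[N:1]1C)=[C:6]=[O:2]`, N1 has let go of C6 and is attached to C7. A three-membered ring of C7, N1 and the other nitrogen is the result. C7 now has four single bonds and is a stereocentre. C6 stays attached to C8 and O2 alone, drawn with a double bond to each. C7-C8 drops to a single bond, and C6-C8 rises to a double bond. At the saddle point the reacting atoms N1, C6, C8 and C7 form a ring of four atoms, the shape of a shift of N1 from one neighbour of C8 to the other.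

The five-membered ring is given up, and a three-membered ring and a cumulated pair of double bonds are drawn in its place. How high is the climb to that four-atom saddle point? And how much does the answer move when another level is put on the same structures?

Before any energy, the convention: barriers are counted from the minimum at the reactant end of the path; unless something else is named they are given in electronic energy, in the gas phase, at B3LYP-D3(BJ)/def2-SVP. The saddle point and the minima on both sides were optimised there, and each further level is a single point on those structures.

For the geometry's own level the calculation gives an 82.1 kcal/mol barrier in electronic energy above the minimum at the reactant end of the path at B3LYP-D3(BJ)/def2-SVP in the gas phase. The price of the product against the starting material comes out as a 59.8 kcal/mol reaction energy in electronic energy between the minima at the two ends of the path at B3LYP-D3(BJ)/def2-SVP in the gas phase.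

What does the neighbouring level with the same basis set give? The calculation gives an 82.3 kcal/mol barrier in electronic energy above the minimum at the reactant end of the path at B3LYP/def2-SVP//B3LYP-D3(BJ)/def2-SVP in the gas phase. Against the geometry's own level, in electronic energy in the gas phase, the change from B3LYP-D3(BJ)/def2-SVP to B3LYP/def2-SVP//B3LYP-D3(BJ)/def2-SVP moves the barrier, counted from the minimum at the reactant end of the path, by 0.2 kcal/mol, which counts as about the same. The product end of the path appears with a 59.4 kcal/mol reaction energy in electronic energy between the minima at the two ends of the path at B3LYP/def2-SVP//B3LYP-D3(BJ)/def2-SVP in the gas phase.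

Next come the two levels with the other basis set. For the one named next, the calculation gives an 80.7 kcal/mol barrier in electronic energy above the minimum at the reactant end of the path at M06-2X/def2-TZVP//B3LYP-D3(BJ)/def2-SVP in the gas phase. In electronic energy in the gas phase, the change from B3LYP-D3(BJ)/def2-SVP to M06-2X/def2-TZVP//B3LYP-D3(BJ)/def2-SVP lowers the barrier, counted from the minimum at the reactant end of the path, by 1.4 kcal/mol. For the two ends of the path the calculation gives a 53.1 kcal/mol reaction energy in electronic energy between the minima at the two ends of the path at M06-2X/def2-TZVP//B3LYP-D3(BJ)/def2-SVP in the gas phase.

For the remaining level, the calculation gives a 79.6 kcal/mol barrier in electronic energy above the minimum at the reactant end of the path at ωB97M-V/def2-TZVP//B3LYP-D3(BJ)/def2-SVP in the gas phase. For the two ends of the path it gives a 54.1 kcal/mol reaction energy in electronic energy between the minima at the two ends of the path at ωB97M-V/def2-TZVP//B3LYP-D3(BJ)/def2-SVP in the gas phase. As for the barrier, in electronic energy in the gas phase, the change from B3LYP-D3(BJ)/def2-SVP to ωB97M-V/def2-TZVP//B3LYP-D3(BJ)/def2-SVP lowers the barrier, counted from the minimum at the reactant end of the path, by 2.6 kcal/mol.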